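Which groups sit at the reacting atoms in `FC(F)[CH2:5][OH:8].CC/[CH:6]=[N:1]/C>>FC(F)[CH:5]=[O:8].CC[CH2:6][NH:1]C`? The step drawn here, read from left to right, is an uncatalysed transfer of two hydrogens from an alcohol to an imine.

The alcohol `[OH:8][CH2:5]C(F)F` carries its hydroxyl group on C5, and C5 also bears a difluoromethyl group and two hydrogens, one of which is H5. O8 holds H8. In the imine `CC/[CH:6]=[N:1]/C`, C6 is double-bonded to N1 and bears an ethyl group and one hydrogen, while N1 bears a methyl group.

Where does each hydrogen go? H5 passes from C5 to C6, and H8 passes from O8 to N1. H5-C5 and O8-H8 break; H5-C6 and H8-N1 form.

What becomes of the two bonds between heavy atoms? C5-O8 rises to a double bond. C6-N1 drops to a single bond.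

What are the products? The aldehyde `[O:8]=[CH:5]C(F)F` has C5 bearing the difluoromethyl group, one hydrogen and the doubly bonded O8. The amine `CC[CH2:6][NH:1]C` has N1 bearing the former H8, the methyl group and C6, and C6 bears the ethyl group and two hydrogens, one of them the former H5.

Barriers are heights above the separated molecules; the geometries are those optimised in the gas phase, and a solvent model enters by single-point energies on them; one level serves throughout, B3LYP-D3(BJ)/def2-SVP, and the energies are electronic.

From the gas phase to a conductor-like polarizable continuum model of toluene this step's barrier goes from 16.9 kcal/mol to 17.3 kcal/mol, a shift of +0.4 kcal/mol with the change of medium.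

Taking the 167 counted steps of the class together, the shift of the barrier has +0.8 kcal/mol as its median and +0.4 kcal/mol to +1.1 kcal/mol as the span of eight in ten; this step belongs to those counted and lies at the lower edge of that span.

Where a further step of this class comes in, the barrier in the conductor-like model of toluene is estimated as the one in the gas phase plus 0.8 kcal/mol, in most cases within 0.4 kcal/mol, the farthest that the span runs from its median; the margin takes up the spread of the shift: how near a continuum model comes to a real solvent is another matter.

Worked through for this step, 16.9 kcal/mol plus 0.8 kcal/mol equals 17.7 kcal/mol, while the conductor-like model of toluene gives 17.3 kcal/mol; the two lie 0.4 kcal/mol apart, inside the margin; the barrier in the gas phase, left as it is, lies just as far from the value computed in the conductor-like model of toluene, 0.4 kcal/mol.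

How often such an estimate holds was counted on some computed cases of the class; for further cases it may hold less often.

This step's gas-phase barrier is better taken from ωB97M-V/def2-TZVP, which on the same geometries gives 27.6 kcal/mol.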